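Take the ring of reacting atoms to begin with, and read it off the reaction as drawn: `Oc1ccc([C@H:2]([CH2:1][CH:4]=[CH2:6])[CH:8]=[CH2:7])cc1>>Oc1ccc(/[CH:2]=[CH:8]/[CH2:7][CH2:6][CH:4]=[CH2:1])cc1`. At the transition state six atoms form that ring, a chair, and going round it you meet C1, C2, C8, C7, C6 and C4. What are these atoms in the reactant? They are an open chain of six carbons with a double bond at each end: C6 and C4 share one double bond, C8 and C7 share the other. Between those two double bonds stand C1, a methylene carbon, and C2, which carries one hydrogen and the hydroxyphenyl group. C2 has four different substituents, so it is the stereocentre of the reactant. Now, which bonds must change to reach the product? Look at the two chain ends, C6 and C7, both methylene carbons. In the product they are joined, so C6-C7 forms. C1-C2 is the middle bond of the chain in the reactant, and in the product C1 and C2 stand at opposite ends of the chain, so C1-C2 breaks. What happens to the double bonds? C6-C4 drops to a single bond, and C8-C7 drops to a single bond. In exchange, C4-C1 rises to a double bond, and C2-C8 rises to a double bond. The product therefore again has two double bonds: a terminal one between C4 and C1, and one between C2 and C8, drawn trans and bonded directly to the benzene ring. C2 has lost its stereocentre. The benzene ring and its hydroxyl group stand outside the six reacting atoms. How high, then, is the barrier to this step?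

No structure was relaxed in a solvent: each number there rests on single points at the gas-phase geometries and is set against the gas phase; energies are electronic, at B3LYP-D3(BJ)/def2-SVP, the barrier counted from the minimum at the reactant end of the path; 0.5 kcal/mol or less counts as about the same. The calculation gives this step a barrier of 27.4 kcal/mol in the gas phase. In the conductor-like model acetonitrile raises the barrier by 0.6 kcal/mol and toluene raises it by 0.4 kcal/mol: the second counts as about the same as in the gas phase. In SMD acetonitrile raises the barrier by 0.2 kcal/mol and toluene lowers it by 0.2 kcal/mol: both count as about the same as in the gas phase. The two continuum models part most for toluene: SMD gives a barrier 0.6 kcal/mol lower than the conductor-like model. By charge is meant the IAO charge. The labelled atoms are the six chain carbons as drawn, C1, C2, C4, C6, C7 and C8, and at them C6-C7 forms, C1-C2 breaks, C4-C1 rises to a double bond, C2-C8 rises to a double bond, C6-C4 drops to a single bond and C8-C7 drops to a single bond. At the transition state the labelled atoms bear about as much charge, signs aside, as at the reactant end of the path. In every 100 steps computed alike whose labelled atoms bear about as much charge, signs aside, at the transition state, acetonitrile in the conductor-like model lowers the barrier in 51, raises it in 16 and leaves it about the same in 33: this step belongs to the 16 with the higher barrier; in SMD acetonitrile leaves this step's barrier about the same. With the geometries unchanged, a better level, ωB97M-V/def2-TZVP, gives this step a gas-phase barrier of 35.0 kcal/mol.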